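Bonds to make and break, read off `[CH2:4]=[O+:8][O-:7].Brc1ccc([CH:5]=[CH2:3])cc1>>Brc1ccc([C@@H:5]2[O:7][O:8][CH2:4][CH2:3]2)cc1`: C4-C3 and O7-C5 are new on the product side, and no atom pair comes apart outright. The step drawn here, read from left to right, is a 1,3-dipolar cycloaddition of a carbonyl oxide to an alkene.

Left side, two molecules. The carbonyl oxide is a three-atom chain: C4 double-bonded to O8, and O8 singly bonded to O7. O8 carries the formal positive charge, O7 the formal negative one, and C4 is a methylene end with two hydrogens. The alkene is para-bromostyrene. C5 carries one hydrogen and the aryl ring, with the bromine at the para position of that ring, and C3 is the methylene end of the vinyl group.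

Right side, one neutral molecule: a five-membered ring of three carbons and two adjacent oxygens. Order round the ring: C5, O7, O8, C4, C3, then back to C5. C4-O8 drops to a single bond. C3-C5 drops to a single bond as well. Note for later: C5 now bears the aryl ring, one hydrogen, O7 and C3, and it is drawn as a stereocentre with a defined configuration.

The comparison is of electronic energies in the gas phase; the geometries come from B3LYP-D3(BJ)/def2-SVP and stay the same at both levels; reaction energies are differences between the separate, relaxed molecules of the two sides. At B3LYP-D3(BJ)/def2-SVP this step's reaction energy is -65.7 kcal/mol; at ωB97M-V/def2-TZVP it is -70.1 kcal/mol, a shift of -4.4 kcal/mol. For this class (241 counted steps), shifts run from -5.1 kcal/mol to -3.0 kcal/mol in eight cases of ten, with a median of -4.2 kcal/mol; among those counted, this step lies inside that span. For a further step in this class, the reaction energy at ωB97M-V/def2-TZVP is estimated as the one at B3LYP-D3(BJ)/def2-SVP less 4.2 kcal/mol, give or take 1.2 kcal/mol (how far the span above reaches from its median); that margin is on the change of level alone. Worked on this step, -65.7 kcal/mol less 4.2 kcal/mol makes -69.9 kcal/mol; the calculation at ωB97M-V/def2-TZVP has -70.1 kcal/mol; 0.2 kcal/mol apart, inside the margin.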